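The reactant end of the path holds two partners: the anion `O[O-:6]` and the cation `C[S+:7](C)[CH2:9]c1ccc(F)cc1`. The step as a whole is drawn as `O[O-:6].C[S+:7](C)[CH2:9]c1ccc(F)cc1>>O[O:6][CH2:9]c1ccc(F)cc1.C[S:7]C`. In the anion, O6 is the terminal oxygen atom: it bears the formal negative charge and has one bond, to a second oxygen atom, which in turn carries the hydrogen. In the cation, S7 bears the formal positive charge and has three bonds to carbon: two to methyl groups and one to the methylene carbon C9. C9 links S7 to the ring. The benzene ring has six carbon atoms and carries fluorine para to its other substituent. Comparing the two sides of the drawing gives the bonds that change: O6-C9 forms and C9-S7 breaks. C9 has, on both sides, two hydrogens, a bond to the ring and one further bond, to S7 on the left and to O6 on the right. O6 has two bonds on the right and has lost its formal charge, and S7 keeps its two methyl groups and has lost its formal charge as well. Two charged partners on the left thus give the two neutral molecules `O[O:6][CH2:9]c1ccc(F)cc1` and `C[S:7]C` on the right. The step drawn here, read from left to right, is a bimolecular nucleophilic substitution at an onium salt by an anion. The path between these two ends can now be followed along its length. The path has a single stage. The level here is B3LYP-D3(BJ)/ma-def2-SVP (with p functions on hydrogen) in a conductor-like polarizable continuum model of acetonitrile and the kind of energy electronic energy, save where another is named; a barrier is measured from the complex of the two partners; the geometries were optimised in that medium too. Charges are IAO charges and bond orders are Wiberg bond orders in the IAO basis. Where does the transition state lie? The transition state comes at 34% of the stretch of the path in which the bonds change. How far have the bond changes come at that point? Judged by how far the bond changes have come at the transition state, 31% on average (under 40% early, over 60% late), the transition state is early; the per cent of the stretch says where it lies on the way, which is another measure. How high does the transition state stand? The calculation gives the climb as a barrier of 10.5 kcal/mol above the complex of the two partners, in electronic energy at B3LYP-D3(BJ)/ma-def2-SVP (with p functions on hydrogen) in a conductor-like polarizable continuum model of acetonitrile. Beside it stands a barrier of 15.8 kcal/mol above the complex of the two partners, in electronic energy at ωB97M-V/def2-TZVP//B3LYP-D3(BJ)/ma-def2-SVP (with p functions on hydrogen) in a conductor-like polarizable continuum model of acetonitrile. C9 is the atom to look at next, with O6 on one of its changing bonds and S7 on the other. What do these two bonds look like beyond the transition state? 48% into the stretch of the path in which the bonds change, the electronic energy at B3LYP-D3(BJ)/ma-def2-SVP (with p functions on hydrogen) in a conductor-like polarizable continuum model of acetonitrile stands at 8.6 kcal/mol above the complex of the two partners; O6-C9 is 2.11 Å long (bond order 0.38), C9-S7 is 2.35 Å long (0.39). O6-C9 and C9-S7 are read once again at the next point of the path. 96% into that stretch the energy stands at -18.9 kcal/mol; O6-C9 is 1.54 Å long (bond order 0.85), C9-S7 is 2.82 Å long (0.04). At 96% of that stretch the path is not yet at its end: the energy there lies 11.4 kcal/mol above the minimum at the product end of the path. The calculation gives a -30.3 kcal/mol reaction energy between the minima at the two ends of the path, in electronic energy at B3LYP-D3(BJ)/ma-def2-SVP (with p functions on hydrogen) in a conductor-like polarizable continuum model of acetonitrile.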